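The step as drawn, `COC(=O)[CH:3]=[N+:6]=[N-:2].COC[CH:1]=[S:4]>>COC[C@H:1]1[N:2]=[N:6][C@@H:3](C(=O)OC)[S:4]1`, brings together two molecules with one group next to each reacting carbon: C3 of methyl diazoacetate bears the methyl ester group, and C1 of the thioaldehyde bears a methoxymethyl group. As drawn, from left to right, this step is a 1,3-dipolar cycloaddition of a diazo compound to a thiocarbonyl group. In the diazo compound, the atoms C3, N6 and N2 form a chain with C3 and N2 at its ends; C3 is doubly bonded to N6, which carries a formal positive charge, while the terminal N2 carries a formal negative charge. In the thioaldehyde, C1 is doubly bonded to S4. The product side holds a single molecule, a ring of five atoms that runs C1, N2, N6, C3, S4 and back to C1. Two bonds form, each joining one end of the diazo chain to one end of the carbon-sulfur double bond: C3-S4 and N2-C1. C3-N6 drops to a single bond, and S4-C1 drops to a single bond. The formal charges on N6 and N2 are gone, and no atom of the product is drawn with a charge. C1 and C3 are stereocentres in the product, each drawn with a defined configuration.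

Both reaction energies are differences between the separate, relaxed molecules of the two sides, product side less reactant side; a single level serves throughout, B3LYP-D3(BJ)/def2-SVP in the gas phase, for geometries and harmonic frequencies too; the class is one in which two molecules become one; free energies are for ideal gases at 298.15 K, each species at 1 atm. The correction of this step is +17.6 kcal/mol: its reaction energy is -27.5 kcal/mol in electronic energy and -9.9 kcal/mol in free energy. By itself the entropy term is +14.5 kcal/mol: of two molecules' translation and rotation only one molecule's is left in the product; the rest of the correction, +3.1 kcal/mol, is zero-point energy and thermal enthalpy. Across all classes, over 22,021 computed steps in which two molecules become one (none larger than 28 non-hydrogen atoms), the corrections have their median at +18.1 kcal/mol; +16.1 kcal/mol to +19.7 kcal/mol holds four in five; where no class is known, add 18.1 kcal/mol to the electronic reaction energy and keep a margin of 2.0 kcal/mol. The margin is too narrow for some kinds of joining, though, whose correction is only about 15 kcal/mol. In this class by itself 71 steps are counted: a median correction of +17.6 kcal/mol, with four in five from +16.5 kcal/mol to +18.5 kcal/mol; this step's own correction lies inside that range. The class's rule gives a further step's reaction energy in free energy as its electronic reaction energy plus 17.6 kcal/mol, give or take 1.1 kcal/mol (how far that range reaches from its median); it is the correction's spread that the margin measures: how accurate the reaction energy is at this level is another matter. On this step, by the count of molecules alone, -27.5 kcal/mol plus 18.1 kcal/mol gives -9.4 kcal/mol, 0.5 kcal/mol from the computed -9.9 kcal/mol: inside the count's margin of 2.0 kcal/mol. The class's rule on this step: -27.5 kcal/mol plus 17.6 kcal/mol gives -9.9 kcal/mol, which is the computed value to the tenth; on this step the class's rule is the closer of the two.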